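`Fc1c[cH:5][cH:10][cH:3][c:6]1[O:1][CH2:7][CH:8]=[CH2:11]>>FC1=C[CH:5]=[CH:10][C@H:3]([CH2:11][CH:8]=[CH2:7])[C:6]1=[O:1]`

`CC[c:12]1c[cH:5][cH:10][cH:3][c:6]1[O:1][CH2:7][CH:8]=[CH2:11]>>CC[C:12]1=C[CH:5]=[CH:10][C@H:3]([CH2:11][CH:8]=[CH2:7])[C:6]1=[O:1]`

The pair shown is made of two reactions of a single class: each time, from left to right as drawn, a Claisen-type [3,3]-sigmatropic rearrangement of an allyl vinyl or allyl aryl ether, sulfide or amine.

The two structures differ in a single group: the fluoro member carries a fluorine atom on the ring carbon bonded to C6, and the ethyl member carries an ethyl group on that ring carbon, there labelled C12. On the left-hand side of each reaction stands an ether: O1 links C6 of a benzene ring to C7 of an allyl chain, whose double bond lies between C8 and C11. On the right-hand side stands a six-membered ring ketone in which C3 bears a hydrogen atom and an allyl chain joined through C11. In both reactions the new bond C3-C11 forms and O1-C7 breaks. C6-O1 rises to a double bond, and so does C7-C8, while C8-C11 drops to a single bond. In the ring, C3-C6 and C3-C10 drop to single bonds and C10-C5 rises to a double bond. The changed group sits on none of C3, C11, O1 and C7. On the left-hand side its ring carbon stands next to C6, the carbon bearing O1. On the right-hand side it stands next to C6 again, now the carbonyl carbon. C6 is also bonded to C3, so the group's ring carbon is two bonds from C3 on each side.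

Two reaction energies within 1.0 kcal/mol of each other are too close to call; otherwise the more negative one is named as the lower; both reaction energies are defined alike: the difference between the reactant and the product, each at its lowest located minimum, with the left-hand side subtracted; reactants and products keep the structures optimised at B3LYP-D3(BJ)/def2-SVP, at whichever level their energy is computed; the four reaction energies are electronic energies, computed for the gas phase.

For the reaction energy at B3LYP-D3(BJ)/def2-SVP the calculation returns 10.5 kcal/mol for the fluoro member and 9.5 kcal/mol for the ethyl member; with a difference of 1.0 kcal/mol no lower member is named.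

At ωB97M-V/def2-TZVP the fluoro member shows a reaction energy of 9.4 kcal/mol, the ethyl member one of 7.9 kcal/mol; the two differ by 1.5 kcal/mol, with the ethyl member the lower.

Subtracting the fluoro member's reaction energy from the ethyl member's gives the energy of a formal exchange: the ethyl member's reaction forwards, the fluoro member's backwards.

Between B3LYP-D3(BJ)/def2-SVP and ωB97M-V/def2-TZVP the shifts in reaction energy are -1.1 kcal/mol for the fluoro member, -1.6 kcal/mol for the ethyl member; the difference reads -1.0 kcal/mol at B3LYP-D3(BJ)/def2-SVP and -1.5 kcal/mol at ωB97M-V/def2-TZVP and so changes by 0.5 kcal/mol.

From 1,490 reactions of this class 1,459 pairs were formed and counted: the median sizes are 1.1 kcal/mol for the shift of a reaction energy and 0.7 kcal/mol for the change of a difference; in eight pairs out of ten the change stays at 1.5 kcal/mol or less; 1,071 pairs can be ranked at B3LYP-D3(BJ)/def2-SVP, and at ωB97M-V/def2-TZVP the ranking is unchanged in 929, reversed in 1 and lost, as too close, in 141; the pairs counted for the class include this pair.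

Given a further pair from this class, the difference at ωB97M-V/def2-TZVP can be put equal to the one at B3LYP-D3(BJ)/def2-SVP, a rule that is off by 1.5 kcal/mol or less eight times out of ten; in 929 of the 1,071 ranked pairs the lower member stays the same; a difference changes by 0.7 kcal/mol in the median, a reaction energy on its own shifts by 1.1 kcal/mol: more, though not twice as much; the accuracy of either level is not what these counts test.

This pair: a change of 0.5 kcal/mol in the difference, within the 1.5 kcal/mol that covers eight pairs in ten; and a ranking is possible at ωB97M-V/def2-TZVP (the ethyl member lower) but not at B3LYP-D3(BJ)/def2-SVP.

How often such an estimate holds was counted on some computed cases of the class; for further cases it may hold less often.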